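Which bonds have to be made and broken when these two molecules react?

Read them off the labelled atoms of the reaction: `COC(=O)C[C:2]#[N+:7][S-:1].C/[CH:6]=[CH:9]/CC#N>>COC(=O)C[C:2]1=[N:7][S:1][C@@H:6](C)[C@@H:9]1CC#N`. As drawn, from left to right, this step is a 1,3-dipolar cycloaddition of a nitrile sulfide to an alkene.

Two bonds form, C2-C9 and S1-C6, and no bond breaks. The nitrile sulfide `COC(=O)C[C:2]#[N+:7][S-:1]` has C2 triple-bonded to N7 and N7 bonded to S1, with a formal plus charge on N7 and a formal minus charge on S1. C2 also carries a methylene group that leads to the methyl ester. The alkene `C/[CH:6]=[CH:9]/CC#N` has its double bond between C6 and C9, with its two substituents trans as drawn: a methyl group on C6, and on C9 a methylene group that bears the cyano group. Each of C6 and C9 carries one hydrogen. The product `COC(=O)C[C:2]1=[N:7][S:1][C@@H:6](C)[C@@H:9]1CC#N` is a five-membered ring of C2, N7, S1, C6 and C9, drawn with no formal charges and with C2-N7 as a double bond. C9-C6 drops to a single bond, and C6 and C9 are drawn as stereocentres.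

The zero of every barrier is the separated molecules; one level serves throughout, B3LYP-D3(BJ)/def2-SVP, and the energies are electronic; the structures are the gas-phase ones throughout, and a solvent model is laid on them in single-point calculations. This step's barrier is 2.4 kcal/mol in the gas phase and 5.1 kcal/mol in a conductor-like polarizable continuum model of toluene: the change of medium shifts the barrier by +2.7 kcal/mol. Among the steps counted for the class, 570 in all, the median shift of the barrier is +1.4 kcal/mol; eight of ten lie between +0.9 kcal/mol and +2.3 kcal/mol; this step, itself counted, lies above that span. For a further step that belongs to this class, the barrier in the conductor-like model of toluene is estimated as the one in the gas phase plus 1.4 kcal/mol; that estimate has a margin of 0.9 kcal/mol, the farthest that the span runs from its median; the margin speaks of the shift alone and leaves open whether the continuum model is right; at 0.9 kcal/mol the margin is over half of the median's 1.4 kcal/mol: the rule says which way the barrier shifts rather than how far. This step's barrier by the rule is 2.4 kcal/mol plus 1.4 kcal/mol, which is 3.8 kcal/mol; computed in the conductor-like model of toluene, the barrier is 5.1 kcal/mol, so that 1.3 kcal/mol lies between the two, outside the margin; the barrier in the gas phase, left as it is, lies 2.7 kcal/mol from the value computed in the conductor-like model of toluene.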